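I start where the forecaster started. It had the drawn structures, the bonds that change, the level and the medium. It had no number from the calculation. So I begin with the drawing: `c1ccc([N+:9](=[CH2:1])[O-:4])cc1.C/[CH:6]=[CH:2]\OC(F)(F)F>>C[C@@H:6]1[O:4][N:9](c2ccccc2)[CH2:1][C@@H:2]1OC(F)(F)F`.

The step drawn here, read from left to right, is a 1,3-dipolar cycloaddition of a nitrone to an alkene.

Partner A is `[CH2:1]=[N+:9]([O-:4])c1ccccc1`, which bears C1, O4 and N9, and partner B is `C/[CH:6]=[CH:2]\OC(F)(F)F`, which bears C2 and C6.

I read partner A now. N9 carries a phenyl ring, the oxygen O4 and the methylene carbon C1. Then partner B. C2 carries the trifluoromethoxy group and C6 carries a methyl group. Two bonds form: C1-C2 and O4-C6. C1-N9 drops to a single bond, and C2-C6 drops to a single bond. The product is a five-membered ring of C1, C2, C6, O4 and N9.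

What would somebody guess from this alone? The forecaster expected a shorter contact at C1-C2 because it thought the unsubstituted carbon C1 the most reactive site. It expected a longer contact at O4-C6 because it judged the carbon-oxygen interaction at the methyl-bearing C6 to be weaker. The forecaster reasoned that the trifluoromethoxy group would activate the alkene only weakly and that the orbital match would not be especially favourable. From there the forecaster guessed a figure for the barrier. The forecaster expected an early transition state because it assumed that the step would release energy and that the partners would distort only slightly.

Now the calculation. I check the saddle point before anything else. It carries a single imaginary frequency of 385i cm-1. I want to know what that mode stretches. Of the stretching of the two forming bonds in the imaginary mode, C1-C2 makes up 65%, and of the stretching of the two forming bonds in the imaginary mode, O4-C6 makes up 35%. Along the path the bonds change in one stage.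

Next comes the new carbon-carbon contact. The optimised structure has C1-C2 at 2.18 Å at the transition state. The forecast of 2.20 Å for C1-C2 proved 0.02 Å too long, which counts as a hit.

I move to the carbon-oxygen contact. The same structure has O4-C6 at 2.17 Å. The forecast of 2.35 Å for O4-C6 proved 0.18 Å too long.

I need the finished ring for scale. It has C1-C2 at 1.54 Å at the product end of the path and O4-C6 at 1.44 Å.

Lengths alone leave me short of a measure, so I take bond orders too. By bond order is meant the Wiberg bond order in the IAO basis, by charge the IAO charge, at B3LYP-D3(BJ)/def2-SVP. The saddle point has C1-C2 with a bond order of 0.37 at the transition state and O4-C6 with a bond order of 0.30. The partners' own bonds show C1-N9 with a bond order of 1.36, C2-C6 with a bond order of 1.51 and N9-O4 with a bond order of 1.21. How far have the new bonds come? C1-C2 has covered 37% of the way to its product bond order, and O4-C6 has covered 32% of the way to its product bond order. The two forming bonds have made 34% of their change in bond order on average. The blind forecast that the transition state would be early holds: this is an early transition state.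

Now the orbitals. Partner A offers the HOMO of partner A at -6.2 eV at B3LYP-D3(BJ)/def2-SVP and the LUMO of partner A at -1.6 eV at B3LYP-D3(BJ)/def2-SVP. Partner B offers the HOMO of partner B at -7.1 eV at B3LYP-D3(BJ)/def2-SVP and the LUMO of partner B at 0.1 eV at B3LYP-D3(BJ)/def2-SVP. The gap from the HOMO of partner A to the LUMO of partner B at B3LYP-D3(BJ)/def2-SVP, 6.3 eV, is larger than the gap from the HOMO of partner B to the LUMO of partner A at B3LYP-D3(BJ)/def2-SVP, 5.5 eV.

Energies are next, and I fix the convention before I touch one. What follows is electronic energy at ωB97M-V/def2-TZVP on geometries from B3LYP-D3(BJ)/def2-SVP in the gas phase, with each barrier counted from the separated molecules, wherever nothing else is named. Where does the whole step end? The calculation arrives at a reaction energy of -40.3 kcal/mol at ωB97M-V/def2-TZVP//B3LYP-D3(BJ)/def2-SVP in the gas phase, in electronic energy, between the separate, relaxed molecules of the two sides.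

What does the climb consist of? The 10.3 kcal/mol of electronic energy to distort partner A, the 9.2 kcal/mol of electronic energy to distort partner B and the electronic interaction energy of -15.4 kcal/mol between them add up to the barrier of 4.1 kcal/mol in electronic energy above the separated molecules at B3LYP-D3(BJ)/def2-SVP in the gas phase.

One question remains, the height of the barrier across methods. Level after level on the same structures (the saddle point and the minima on both sides, from B3LYP-D3(BJ)/def2-SVP), the barrier in electronic energy above the separated molecules in the gas phase reads 4.1 kcal/mol at B3LYP-D3(BJ)/def2-SVP, 10.4 kcal/mol at M06-2X/def2-TZVP, 3.1 kcal/mol at PBE0-D3(BJ)/def2-SVP, 7.5 kcal/mol at PBE0-D3(BJ)/def2-TZVP and 9.4 kcal/mol at ωB97M-V/def2-TZVP. The blind forecast of 15.5 kcal/mol for the barrier in electronic energy above the separated molecules at ωB97M-V/def2-TZVP//B3LYP-D3(BJ)/def2-SVP in the gas phase proved 6.1 kcal/mol too high.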